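A 4-fluorophenyl group in one cation and an isobutyl group in the other: that single change separates `C=C[C+](C=C)c1ccc(F)cc1` from `C=C[C+](C=C)CC(C)C`. In both, the group stands on the formally cationic carbon, which carries two vinyl arms. The labelled step of the 4-fluorophenyl member is `Fc1ccc([C+]([CH:6]=[CH2:3])[CH:4]=[CH2:2])cc1>>Fc1ccc(C2=[CH:4][CH2:2][CH2:3][CH+:6]2)cc1`. The isobutyl member runs the same way: `CC(C)C[C+]([CH:6]=[CH2:3])[CH:4]=[CH2:2]>>CC(C)CC1=[CH:4][CH2:2][CH2:3][CH+:6]1`. The terminal atoms of the arms, C3 and C2, join, and C3-C2 forms. C3-C6 drops to a single bond, and C4-C2 drops to a single bond. The carbon bearing the group stays bonded to C4 and to C6, and its bond to C4 rises to a double bond. Each product, `Fc1ccc(C2=[CH:4][CH2:2][CH2:3][CH+:6]2)cc1` and `CC(C)CC1=[CH:4][CH2:2][CH2:3][CH+:6]1`, carries a five-membered ring. Neither C3 nor C2 carries the varied group, and neither is bonded to the carbon that does: C4 and C6 stand in between.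

What does a change at this remove do to the barrier? What happens at each transition state, at the new bond and at its two end atoms? Where does each step end?

The level is ωB97M-V/def2-TZVP//B3LYP-D3(BJ)/def2-SVP in the gas phase, the energies are given in electronic energy and a barrier is counted from the reactant at its lowest located minimum, unless something else is named. In the calculation, going from the 4-fluorophenyl member to the isobutyl member lowers the barrier in electronic energy above the reactant at its lowest located minimum at ωB97M-V/def2-TZVP//B3LYP-D3(BJ)/def2-SVP in the gas phase by 3.9 kcal/mol, from 12.4 kcal/mol to 8.5 kcal/mol.

The bond to inspect at each transition state is the one that joins the two arms, C3-C2. Charges are IAO charges and bond orders are Wiberg bond orders in the IAO basis, at B3LYP-D3(BJ)/def2-SVP. For this new bond, the share of its change in bond order that C3-C2 has made at the transition state of the 4-fluorophenyl member, 41%, is larger than that at the transition state of the isobutyl member, 34%. As for the place of each saddle point on its path, the transition state of the 4-fluorophenyl member is central, and the transition state of the isobutyl member is early. The two atoms that the new bond joins come next. The two members are about the same in the charge on C3 and the charge on C2, all at the transition state.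

Where does each step end? The reaction energy in electronic energy between the reactant and the product, each at its lowest located minimum at ωB97M-V/def2-TZVP//B3LYP-D3(BJ)/def2-SVP in the gas phase for the isobutyl member, -20.2 kcal/mol, is lower than that for the 4-fluorophenyl member, -12.3 kcal/mol. The optimisation of the geometries has energies of its own, and there the barrier in electronic energy above the reactant at its lowest located minimum at B3LYP-D3(BJ)/def2-SVP in the gas phase for the isobutyl member, 11.3 kcal/mol, is lower than that for the 4-fluorophenyl member, 14.9 kcal/mol.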